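`C#C[C:1]([NH:3][c:2]1ccc(Nc2nccc(Nc3cc(C4CC4)[nH]n3)n2)c[cH:6]1)=[O:4]`

At the carbon end of the moving bond stand the carbonyl oxygen O4 and an ethynyl group. At the nitrogen end stand the hydrogen H3 and an aromatic ring entered at C2. The far edge of that ring carries an amino link to a pyrimidine, which leads through a second amino link to a pyrazole bearing a cyclopropyl ring. The whole molecule is drawn here: `C#C[C:1]([NH:3][c:2]1ccc(Nc2nccc(Nc3cc(C4CC4)[nH]n3)n2)c[cH:6]1)=[O:4]`. The moving part is the bond C1-N3. No bond forms or breaks: this is a rotation about the bond from carbon to nitrogen in an N-aryl amide. The reading of this turn rests on O4 at the carbon end and on H3 and C2 at the nitrogen end. The energies and structures were taken from OrbMol v2, which is a neural network potential.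

The forecaster read the start as the less favoured cis-type amide, with H3 on the O4 side and the aryl ring beside the alkynyl group, and took the end, with C2 on the O4 side, as the usual trans-type arrangement, so the rotation was expected to run downhill. The end form was thought to keep the ring nearly coplanar with the amide and to allow a weak contact between the hydrogen on C6 and O4, while the start form lost that contact and probably twisted the ring a little away from the slim alkyne. The barrier was traced to breaking the donation of the nitrogen lone pair into the carbonyl. The aryl group was judged to compete for that lone pair and weaken the partial double bond, while the electron-withdrawing alkynyl group and the electron-rich amino-substituted ring were taken to restore part of it. The forecaster then estimated the climb from the stable end form and removed the energy gap to obtain the barrier from the higher start. At the saddle the lone pair was pictured perpendicular to the carbonyl system, with C1-N3 stretched toward a single bond.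

The zero is the starting form, in gas-phase electronic energy. The calculated path involves a climb of 17.0 kcal/mol to the saddle point. The path began from a single starting conformer. The second minimum sits 1.1 kcal/mol below the first. The profile closes with a barrier of 18.1 kcal/mol for the way back. The geometries trace the motion atom by atom. The side of O4 is held by H3 in the starting form and by C2 in the final form. The torsion angle O4-C1-N3-H3 is about 5° in the starting form, 70° at the top of the barrier and about 180° in the final form. The torsion angle O4-C1-N3-C2 reads -63° at the top of the barrier, against about 175° in the starting form and about 0° in the final form. At the top of the barrier H3 and C2 straddle the carbonyl plane and lean toward O4. In the starting form C1-N3 is 1.36 Å, at the top of the barrier 1.43 Å, in the final form 1.36 Å. At the top of the barrier the angle sum at N3 comes to about 345°; it is 360° in the starting form and 360° in the final form. At the top of the barrier C1-O4 comes to 1.20 Å; it is 1.21 Å in the starting form and 1.21 Å in the final form. The potential stands in for ωB97M-V in def2-TZVPD. The departure from flat about N3-C2 is about 65° in the starting form, about 25° at the top of the barrier and about 0° in the final form. A turn about N3-C2 comes with the motion. Only one of the two ways over the top was followed. Set against the computed profile, the guess for the barrier, 13.5 kcal/mol, lay 3.5 kcal/mol too low. For the end minus the start the guess came to -3.5 kcal/mol, 2.4 kcal/mol too low. For the axis at the transition state the guess, 1.43 Å, equals what was computed.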